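Here is the reaction as drawn: `Clc1cccc([C@@H:7]2[CH:4]=[CH:3][CH2:1]2)c1>>Clc1cccc(/[CH:7]=[CH:4]\[CH:3]=[CH2:1])c1`. What sits on the reacting atoms? Start with C7, the one atom of the four that carries a group other than hydrogen: it bears a chlorophenyl ring and one hydrogen, and the drawing marks it as a stereocentre. Where is the chlorine? It stands on the benzene ring, meta to the carbon joined to C7, so two ring bonds lie between that carbon and the carbon bearing the chlorine. The chlorine sits on none of the reacting atoms. And the other three atoms? C4 and C3 carry one hydrogen each, and C1 is a methylene carbon with two hydrogens. The two neighbours of C7 in the ring, C4 and C1, therefore carry hydrogen alone.

Now the skeleton. On the left you have `Clc1cccc([C@@H:7]2[CH:4]=[CH:3][CH2:1]2)c1`, with a four-membered ring. Go round it and you meet C7, C4, C3 and C1, and C1 is bonded back to C7. The double bond of that ring is C4-C3. On the right you have `[CH2:1]=[CH:3]/[CH:4]=[CH:7]\c1cccc(Cl)c1`, a conjugated diene: the same carbons now stand in an open chain, C7, C4, C3, C1, with the chlorophenyl ring on C7 at one end and the methylene carbon C1 at the other. Its double bonds are C7-C4 and C3-C1, and C7-C4 is drawn with the chlorophenyl ring and C3 on the same side.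

As drawn, from left to right, this step is an electrocyclic ring opening of a cyclobutene.

What changes between the two drawings? C7-C1 breaks. C7-C4 rises to a double bond. C3-C1 rises to a double bond. C4-C3 drops to a single bond. Does any new link appear between two atoms that were unbonded on the left? None does: the chain on the right is made of links already present in the ring. The hydrogens stay in place, one each on C7, C4 and C3 and two on C1. The chlorophenyl ring stays on C7, and the stereocentre drawn at C7 is gone on the right, where C7 is a doubly bonded carbon. So the change is confined to the four ring carbons and the bonds among them.

Energies are electronic, at B3LYP-D3(BJ)/def2-SVP in the gas phase, counted from the minimum at the reactant end of the path; how far a bond has come means the share made of its change in Wiberg bond order between the path's two ends. The step has a barrier of 35.4 kcal/mol and a reaction energy of -9.5 kcal/mol. The saddle point in numbers: C7-C1 2.20 Å (bond order 0.55). There the breaking bond has come 46% of its way; in its class, 210 steps computed alike, the median is 45% and eight of ten lie between 41% and 49%: this step lies inside that span. Cut in two at their median reaction energy, -9.5 kcal/mol, these steps part so: the more downhill half has its saddle points at a median of 46%, the other half at 43%: 3 points apart, the more downhill half the further along, but step by step no tie bears it out (a correlation of +0.08 between reaction energy and progress): in this class the two halves do not part clearly; this step is of the more downhill half. Three classes, computed alike and ordered by their median reaction energies, each with that median and, behind it, the median of how far the bonds have come at its saddle points: 46 steps of the kind a 1,3-dipolar cycloaddition of a nitrile ylide to an alkyne: -91.5 kcal/mol, 16%; 174 steps of the kind a 6 pi electrocyclic ring closure: -22.7 kcal/mol, 40%; this step's own class, 210 steps: -9.5 kcal/mol, 45%. Eight of ten or more of the steps of this step's class keep within 4 points of its median; allow for as much on a next step of the class.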